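Around the reacting atoms of `COCC[C:7](=[O:9])[CH2:8][Si:2](C)(C)C>>COCC[C:7]([O:9][Si:2](C)(C)C)=[CH2:8]` sit a trimethylsilyl group on C8 and a two-carbon chain ending in a methoxy group on C7. The step drawn here, read from left to right, is a 1,3-shift of a silyl group from carbon to oxygen.

What is the reactant? It is a ketone. C7 is the carbonyl carbon and holds O9 by a double bond. Its two other neighbours are the methylene end of the methoxyethyl chain and C8. C8 is a methylene carbon with two hydrogens, bonded to C7 on one side and to Si2 on the other. Si2 bears three methyl groups, and C8 completes its four bonds. O9 is bonded to C7 alone.

Which bonds change? One bond forms and one breaks. Si2-O9 forms and Si2-C8 breaks, and O9 and C8 are both bonded to C7. Between the same atoms, C8-C7 rises to a double bond and C7-O9 drops to a single bond.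

What is new in the product? O9 now bridges C7 and Si2, and C8 is a terminal methylene carbon, double-bonded to C7.

What stays as it was? The three methyl groups remain on Si2, and both hydrogens remain on C8. The methoxyethyl chain remains on C7, with two methylene carbons between its oxygen and C7. Reactant and product are isomers and open chains, with no ring in either, and neither carries a formal charge.

Gas phase, electronic energies, barriers from the reactant at its lowest located minimum; the geometries come from B3LYP-D3(BJ)/def2-SVP.

The barrier of this step: 35.3 kcal/mol at M06-2X/def2-TZVP; 35.0 kcal/mol at ωB97M-V/def2-TZVP; the move, -0.3 kcal/mol.

Of its class 83 steps are computed alike: for them that move has a median of -0.6 kcal/mol, and eight of ten lie between -0.9 kcal/mol and -0.4 kcal/mol: this step lies over the upper end of that span.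

The barrier at M06-2X/def2-TZVP with the class's median added came within 0.3 kcal/mol of the barrier at ωB97M-V/def2-TZVP in eight of ten or more of these steps: allow for as much on a next step of the class.

This step's own sum, 34.7 kcal/mol, misses its barrier at ωB97M-V/def2-TZVP by 0.3 kcal/mol: within the allowance; the allowance is the longer of the span's two sides, so a step beyond the span's nearer end can still lie within the allowance; with nothing added the two barriers lie 0.3 kcal/mol apart; this step is itself among the 83 steps counted.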